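How high is the barrier of `O=C[C:5](C=O)=[S+:6][O-:4].CC(=O)[C:8]#[CH:9]>>CC(=O)[C:8]1=[CH:9][C:5](C=O)(C=O)[S:6][O:4]1`, and how much does that number depend on the level of theory?

Let us start with the bonds, because everything else hangs on them. Two bonds form. C5-C9 joins the carbon with the two formyl groups to the alkyne carbon that carries hydrogen. O4-C8 joins the sulfine oxygen to the alkyne carbon that carries the acetyl group. The drawing breaks no bond outright. C5-S6 drops to a single bond, and C9-C8 is drawn triple on the left and double on the right. The formal charges on S6 and O4 are gone on the right, and the product holds a five-membered ring of C5, S6, O4, C8 and C9. The step drawn here, read from left to right, is a 1,3-dipolar cycloaddition of a sulfine (a thiocarbonyl oxide) to an alkyne. At the saddle point the reacting atoms form a ring of five atoms.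

The saddle point and the minima on both sides were optimised at B3LYP-D3(BJ)/def2-SVP, and every other level you will meet here is a single point on those geometries. That leaves three questions. How high is the saddle point at the geometry's own level? What does each of the other levels give? How far does each one stand from the geometry's own level?

What follows is electronic energy at B3LYP-D3(BJ)/def2-SVP in the gas phase, with each barrier counted from the separated molecules, wherever nothing else is named. For this step the calculation finds a barrier of 12.1 kcal/mol in electronic energy above the separated molecules at B3LYP-D3(BJ)/def2-SVP in the gas phase.

Now the other levels, one at a time. The first single point keeps the basis set of the geometry's own level and changes the method, and it gives a barrier of 20.1 kcal/mol in electronic energy above the separated molecules at B3LYP/def2-SVP//B3LYP-D3(BJ)/def2-SVP in the gas phase. Two further single points keep the method and change the basis set. One of them comes out with a barrier of 11.3 kcal/mol in electronic energy above the separated molecules at B3LYP-D3(BJ)/6-31G(d)//B3LYP-D3(BJ)/def2-SVP in the gas phase. The other has a barrier of 18.0 kcal/mol in electronic energy above the separated molecules at B3LYP-D3(BJ)/def2-TZVP//B3LYP-D3(BJ)/def2-SVP in the gas phase. Two other methods remain. The first of these yields a barrier of 15.4 kcal/mol in electronic energy above the separated molecules at M06-2X/6-31G(d)//B3LYP-D3(BJ)/def2-SVP in the gas phase. The second yields a barrier of 17.6 kcal/mol in electronic energy above the separated molecules at ωB97X-D/def2-SVP//B3LYP-D3(BJ)/def2-SVP in the gas phase.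

And what about the far end of the path, where the ring is closed? The geometry's own level has a reaction energy of -62.0 kcal/mol in electronic energy between the separate, relaxed molecules of the two sides at B3LYP-D3(BJ)/def2-SVP in the gas phase. Changing the method alone brings a reaction energy of -55.3 kcal/mol in electronic energy between the separate, relaxed molecules of the two sides at B3LYP/def2-SVP//B3LYP-D3(BJ)/def2-SVP in the gas phase. The two changes of basis set bring a reaction energy of -59.6 kcal/mol in electronic energy between the separate, relaxed molecules of the two sides at B3LYP-D3(BJ)/6-31G(d)//B3LYP-D3(BJ)/def2-SVP in the gas phase, and then a reaction energy of -45.2 kcal/mol in electronic energy between the separate, relaxed molecules of the two sides at B3LYP-D3(BJ)/def2-TZVP//B3LYP-D3(BJ)/def2-SVP in the gas phase. The two other methods close the series, the one with a reaction energy of -66.4 kcal/mol in electronic energy between the separate, relaxed molecules of the two sides at M06-2X/6-31G(d)//B3LYP-D3(BJ)/def2-SVP in the gas phase. The other has a reaction energy of -67.1 kcal/mol in electronic energy between the separate, relaxed molecules of the two sides at ωB97X-D/def2-SVP//B3LYP-D3(BJ)/def2-SVP in the gas phase.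

Back to the barrier, then, and to your second question, taking the levels in the same order. For the change of method alone, with B3LYP-D3(BJ)/def2-SVP as the reference, B3LYP/def2-SVP//B3LYP-D3(BJ)/def2-SVP gives a barrier, counted from the separated molecules, that is 8.0 kcal/mol higher, in electronic energy in the gas phase. Turning to the basis sets, with B3LYP-D3(BJ)/def2-SVP as the reference, B3LYP-D3(BJ)/6-31G(d)//B3LYP-D3(BJ)/def2-SVP moves the barrier, counted from the separated molecules, by no more than 0.8 kcal/mol, in electronic energy in the gas phase: the two values count as about the same. For the other basis set, with B3LYP-D3(BJ)/def2-SVP as the reference, B3LYP-D3(BJ)/def2-TZVP//B3LYP-D3(BJ)/def2-SVP gives a barrier, counted from the separated molecules, that is 5.9 kcal/mol higher, in electronic energy in the gas phase. Of the two other methods, the first comes out like this: with B3LYP-D3(BJ)/def2-SVP as the reference, M06-2X/6-31G(d)//B3LYP-D3(BJ)/def2-SVP gives a barrier, counted from the separated molecules, that is 3.3 kcal/mol higher, in electronic energy in the gas phase. Finally, with B3LYP-D3(BJ)/def2-SVP as the reference, ωB97X-D/def2-SVP//B3LYP-D3(BJ)/def2-SVP gives a barrier, counted from the separated molecules, that is 5.5 kcal/mol higher, in electronic energy in the gas phase.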